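What could the forecaster see? It had the structures, the bonds that change, the level, the medium and the question. It had no number from the calculation. The reaction as drawn is this:

`O=C(Nc1ccc(cc1)N1CC[C@H]([N:9]2CCC[C@H]2C)C1)c1sccc1.N(C(=O)[CH2:2][Cl:1])C>>CNC(=O)[CH2:2][N@@+:9]1([C@H]2CCN(c3ccc(NC(=O)c4cccs4)cc3)C2)CCC[C@H]1C.[Cl-:1]`

The change drawn is a substitution of halide by a tertiary amine.

What do the drawings show? N9 is a ring nitrogen of the substrate, and C2 is the methylene carbon of the chloroacetamide, bonded to Cl1 and to the carbonyl carbon. N9-C2 forms and C2-Cl1 breaks. Two neutral molecules stand on the left. On the right stand a cation, with the positive charge on N9, and a chloride anion.

What might one expect of the barrier? The forecaster reasoned that separating charge between two neutral molecules should make the barrier high. It argued that the carbonyl group next to C2 should lower the barrier. The forecaster thought that the amide hydrogen might lean toward the leaving chloride and help as well. It judged that the groups on N9 should work against the approach. The forecaster then reasoned that bringing two molecules together should add a free-energy cost to the electronic barrier.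

What might one expect of the two bonds? The forecaster pictured C2-Cl1 strongly stretched beyond its normal length. It reasoned that N9-C2 should be fairly short, but that the groups around N9 should keep it from closing too far.

How high is the barrier in the calculation? Gas-phase free energy (Grimme's treatment of low modes, 298 K, 1 atm) is meant, counted from the isolated molecules, where nothing else is named. The neural network potential OrbMol v2 provided geometries and energies. The step drawn has a barrier that comes to 39.5 kcal/mol. The blind guess of 29.0 kcal/mol for the barrier was 10.5 kcal/mol too low. The barrier is that of a single starting conformer.

Next comes the electronic picture of the saddle point. Bond orders (Wiberg) and charges are from GFN2-xTB. Which way has charge moved between the partners? The substrate has given up charge at the saddle point, and the chloroacetamide has taken up charge at the transition state.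

How far have the two bonds changed? The saddle point carries an N9-C2 bond order of 0.37 in the transition structure beside a C2-Cl1 bond order of 0.48.

And the lengths? The two outer pictures supply the reference values, with C2-Cl1 at 1.79 Å at the path's start and N9-C2 measuring 1.50 Å at the path's end. The optimised saddle point shows an N9-C2 distance of 2.03 Å at the transition state. The guess of 2.02 Å for N9-C2 proved 0.01 Å too short. The other bond at the saddle point comes in with C2-Cl1 of length 2.34 Å at the saddle point. The guess of 2.38 Å for C2-Cl1 proved 0.04 Å too long. The potential approximates ωB97M-V/def2-TZVPD.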